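In `CO[c:1]1[cH:9][cH:4][cH:5]c(=O)[o:8]1` the two atoms that take up new bonds are C1 and C5. C1 carries a methoxy group and is bonded directly to the ring oxygen, while C5 carries one hydrogen and stands next to the carbonyl carbon. In `[CH:6]#[C:2]SC` the atoms that meet them are C2 and C6, joined by a triple bond: C6 carries one hydrogen, and C2 carries the methylthio group, attached through sulfur. The reaction as drawn is `CO[c:1]1oc(=O)[cH:5][cH:4][cH:9]1.CS[C:2]#[CH:6]>>CO[C@@:1]12OC(=O)[C@@H:5]([CH:4]=[CH:9]1)[CH:6]=[C:2]2SC`.

Two bonds form here, C5-C6 and C1-C2, and the same two form in all four members. No bond breaks as drawn. In the product C1 and C5 are bridgehead atoms, joined by three bridges of two atoms each: C9 with C4, the ring oxygen with the carbonyl carbon, and C2 with C6. In the drawn product C4-C9 rises to a double bond, and C5-C4 and C9-C1 each drops to a single bond. C6-C2, triple in the partner, is drawn double in the product.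

What varies sits on C2 alone. The ring partner stays the same throughout, and the other partner is `[CH:6]#[C:2]C` in the methyl member, `[CH:6]#[C:2]OC` in the methoxy member and `[CH:6]#[C:2]C(F)(F)F` in the trifluoromethyl member. The varied group therefore stands directly on an atom that takes up a new bond, and C6 bears hydrogen in every case. By the atom attached to C2, the members fall into three groups: sulfur in the methylthio member, oxygen in the methoxy member, and carbon in the methyl and trifluoromethyl members. That carbon bears three hydrogens in one of the pair and three fluorines in the other. The methoxy member has a methoxy group on each of the two atoms that C1-C2 will join.

How high is the barrier in each member, how far have the two new bonds come at the transition state, and which quantity changes along with the barrier? Unless something else is named, an energy here is an electronic energy at ωB97M-V/def2-TZVP on geometries from B3LYP-D3(BJ)/def2-SVP in the gas phase and a barrier is counted from the separated molecules. The methylthio and methyl members make a first pair: the barrier in electronic energy above the separated molecules at ωB97M-V/def2-TZVP//B3LYP-D3(BJ)/def2-SVP in the gas phase for the methyl member, 25.9 kcal/mol, is higher than that for the methylthio member, 20.3 kcal/mol. The methoxy and trifluoromethyl members make a second: the barrier in electronic energy above the separated molecules at ωB97M-V/def2-TZVP//B3LYP-D3(BJ)/def2-SVP in the gas phase for the trifluoromethyl member, 19.3 kcal/mol, is lower than that for the methoxy member, 22.9 kcal/mol. The four members span a range of 6.6 kcal/mol between the lowest and the highest value of the barrier in electronic energy above the separated molecules at ωB97M-V/def2-TZVP//B3LYP-D3(BJ)/def2-SVP in the gas phase in the series.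

The reaction energy is the first quantity to set beside these barriers. In rising order of the reaction energy in electronic energy between the separate, relaxed molecules of the two sides at ωB97M-V/def2-TZVP//B3LYP-D3(BJ)/def2-SVP in the gas phase: the methoxy member, -43.9 kcal/mol; the trifluoromethyl member, -40.0 kcal/mol; the methylthio member, -36.6 kcal/mol; the methyl member, -34.3 kcal/mol. Does the reaction energy go along with the barrier here?

Among the four members, in three of the five pairs that differ in both, the lower barrier in electronic energy above the separated molecules at ωB97M-V/def2-TZVP//B3LYP-D3(BJ)/def2-SVP in the gas phase goes with the lower reaction energy between the separate, relaxed molecules of the two sides, in the other two with the higher: the two do not go one way together.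

Attention turns to the two new bonds, C5-C6 and C1-C2, at the transition state. By bond order is meant the Wiberg bond order in the IAO basis, by charge the IAO charge, at B3LYP-D3(BJ)/def2-SVP. The transition state is early in all four members. Which of the two has come further in each member?

C5-C6 stands at 41% of its change in bond order at the transition state of the methylthio member, and C1-C2 stands at 26% of its change in bond order. C5-C6 is further along than C1-C2 at the transition state of the methylthio member. For the methoxy partner, C5-C6 stands at 34% of its change in bond order at the transition state of the methoxy member, and C1-C2 stands at 30% of its change in bond order. At the transition state of the methoxy member, C5-C6 and C1-C2 are about equally far along. In the methyl case, C5-C6 stands at 39% of its change in bond order at the transition state of the methyl member, and C1-C2 stands at 32% of its change in bond order. With the trifluoromethyl group on C2, C5-C6 stands at 41% of its change in bond order at the transition state of the trifluoromethyl member, and C1-C2 stands at 26% of its change in bond order.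

How long is C1-C2, the bond that forms at the atom bearing the varied group? In rising order of the length of C1-C2 at the transition state: the methoxy member, 2.25 Å, and the methyl member, 2.27 Å, about the same; the trifluoromethyl member, 2.35 Å, and the methylthio member, 2.37 Å, about the same.

Now the charge on C6, the carbon that keeps its hydrogen. In rising order of the charge on C6 at the transition state: the methoxy member, -0.30 e; the methylthio member, -0.23 e; the methyl member, -0.20 e; the trifluoromethyl member, -0.14 e. Does the charge on C6 go along with the barrier?

Among the four members, in three of the five pairs that differ in both, the lower barrier in electronic energy above the separated molecules at ωB97M-V/def2-TZVP//B3LYP-D3(BJ)/def2-SVP in the gas phase goes with the less negative charge on C6 at the transition state, in the other two with the more negative: the two do not go one way together.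

Now C2, the atom that bears the varied group. In rising order of the charge on C2 at the transition state: the methylthio member, -0.27 e; the trifluoromethyl member, -0.18 e; the methyl member, -0.07 e; the methoxy member, 0.09 e. Does the charge on C2 go along with the barrier?

Among the four members, in four of the five pairs that differ in both, the lower barrier in electronic energy above the separated molecules at ωB97M-V/def2-TZVP//B3LYP-D3(BJ)/def2-SVP in the gas phase goes with the more negative charge on C2 at the transition state, in the other one with the more positive.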